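A: Start at the reactant end of the path, with the reaction as drawn: `CC(C)(C)C1(C)C[C:4](=[O+:2][O-:1])C1>>CC(C)(C)C1(C)C[C:4]2(C1)[O:2][O:1]2`.

B: Read me the left side.

A: The reactant is built on a four-membered carbon ring. One ring carbon carries a methyl group and a tert-butyl group. Two of the other ring atoms are methylene carbons. The ring carbon across from the substituted one is C4, and it carries a chain of two oxygens. C4 has a double bond to O2. O2 bears the positive formal charge. O1 is bonded to O2 alone and bears the negative formal charge.

B: Now the right side.

A: The product is a spiro compound with no formal charges. Its new ring holds one carbon and two oxygens, and that carbon also belongs to the four-membered ring. The spiro carbon is C4.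

B: Count the changes for me, bond by bond.

A: One new bond forms, C4-O1. C4-O2 drops to a single bond. O1 stays bonded to O2. The methyl group and the tert-butyl group stand on the same ring carbon on both sides of the arrow.

As drawn, from left to right, this step is a closure of a carbonyl oxide to a dioxirane.

B: Then C4-O1 is the bond to watch along the path.

A: For the bonds, the bond orders are of Wiberg's kind, in the IAO basis. For the energies, unless something else is named, barriers are counted from the minimum at the reactant end of the path and given in electronic energy, in the gas phase, at B3LYP-D3(BJ)/def2-SVP.

B: How long is C4-O1 near the start of the stretch in which the bonds change?

A: At 4% of the stretch of the path in which the bonds change, the electronic energy at B3LYP-D3(BJ)/def2-SVP in the gas phase is 19.8 kcal/mol above the minimum at the reactant end of the path, with C4-O1 at 1.98 Å (bond order 0.35).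

B: Where does the transition state lie?

A: The transition state lies at 6% of the stretch of the path in which the bonds change.

B: How high is the barrier?

A: The calculation gives a barrier that comes to 19.8 kcal/mol above the minimum at the reactant end of the path, in electronic energy at B3LYP-D3(BJ)/def2-SVP in the gas phase. Beside it stands a barrier that comes to 17.1 kcal/mol above the minimum at the reactant end of the path, in electronic energy at ωB97M-V/def2-TZVP//B3LYP-D3(BJ)/def2-SVP in the gas phase.

B: How far has the bond change come at the transition state?

A: Judged by how far the bond change has come at the transition state, 11% (under 40% early, over 60% late), the transition state is early; the per cent of the stretch says where it lies on the way, which is another measure. The path runs in one stage.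

B: By what point has C4-O1 made half of its change?

A: C4-O1 has made half of its change by 40% of the stretch of the path in which the bonds change.

B: Then take C4-O1 again.

A: At 72% of the stretch of the path in which the bonds change, the electronic energy at B3LYP-D3(BJ)/def2-SVP in the gas phase is 2.0 kcal/mol above the minimum at the reactant end of the path, with C4-O1 at 1.60 Å (bond order 0.80). At 72% of that stretch the path is not yet at its end: the energy there lies 23.1 kcal/mol above the minimum at the product end of the path. The whole step carries a reaction energy of -21.1 kcal/mol between the minima at the two ends of the path, in electronic energy at B3LYP-D3(BJ)/def2-SVP in the gas phase.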